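`C/[CH:4]=[CH:9]/[CH2:6][CH2:5]/[CH:3]=[CH:1]/C(N)=O>>C[C@@H:4]([CH:9]=[CH2:6])[C@@H:1](C(N)=O)[CH:3]=[CH2:5]`

`C/[CH:4]=[CH:9]/[CH2:6][CH2:5]/[CH:3]=[CH:1]/C1OCCO1>>C[C@@H:4]([CH:9]=[CH2:6])[C@@H:1](C1OCCO1)[CH:3]=[CH2:5]`

Each of the two reactions drawn here, read from left to right, is a Cope rearrangement.

In the carbamoyl member and the 1,3-dioxolan-2-yl member alike, the reacting skeleton is one chain of six carbons, running C4, C9, C6, C5, C3, C1, with a double bond at each end, C4-C9 and C3-C1, and two methylene carbons, C6 and C5, in the middle. A methyl group sits on C4 in each reactant. The same bond changes occur in the two reactions: C4-C1 forms between the two chain ends and C6-C5 breaks in the middle of the chain. C4-C9 drops to a single bond and C3-C1 drops to a single bond; C9-C6 rises to a double bond and C5-C3 rises to a double bond. The one group that is changed sits on C1, an atom that gains a bond. In the carbamoyl member it is a primary amide group joined through its carbonyl carbon; in the 1,3-dioxolan-2-yl member it is a five-membered ring with two oxygens, joined through the carbon between them. In each product C1 carries that group and a vinyl group made up of C3 and C5, and C4 carries the methyl group and a vinyl group made up of C9 and C6.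

A gap is called only where it is larger than 1.0 kcal/mol; every barrier below is an electronic energy in the gas phase; the geometries come from B3LYP-D3(BJ)/def2-SVP for both levels; a barrier means, for both members, the height above the reactant at its lowest located minimum. At B3LYP-D3(BJ)/def2-SVP the barrier is 32.1 kcal/mol for the carbamoyl member and 35.8 kcal/mol for the 1,3-dioxolan-2-yl member: the two lie 3.7 kcal/mol apart, and the carbamoyl member has the lower barrier. The barriers at B3LYP-D3(BJ)/def2-TZVP are 32.3 kcal/mol for the carbamoyl member and 36.1 kcal/mol for the 1,3-dioxolan-2-yl member; the carbamoyl member's is the lower by 3.8 kcal/mol. Going from B3LYP-D3(BJ)/def2-SVP to B3LYP-D3(BJ)/def2-TZVP, the barrier of the carbamoyl member moves by +0.2 kcal/mol, that of the 1,3-dioxolan-2-yl member by +0.3 kcal/mol; the gap, the 1,3-dioxolan-2-yl member's barrier less the carbamoyl member's, goes from +3.7 kcal/mol to +3.8 kcal/mol: a move of 0.1 kcal/mol. With 254 pairs of 197 reactions of this class counted, by size, the median move is 0.4 kcal/mol for a barrier and 0.3 kcal/mol for a gap, and eight gaps of ten move by 0.6 kcal/mol or less; the order that is called at B3LYP-D3(BJ)/def2-SVP, in 154 pairs, stands at B3LYP-D3(BJ)/def2-TZVP in 144, is turned round in none and is too close to call in 10; this pair is among those counted. If a further pair of this class is in question, what the gap is at B3LYP-D3(BJ)/def2-SVP serves as the estimate at B3LYP-D3(BJ)/def2-TZVP, and eight of ten stay within 0.6 kcal/mol of that; a single barrier moves further, though by less than twice as much: 0.4 kcal/mol in the median against 0.3 kcal/mol; these numbers are on the change of level alone, not on how true either level is. This pair's own move of the gap, 0.1 kcal/mol, lies within the 0.6 kcal/mol that covers eight cases of ten; the carbamoyl member has the lower barrier at B3LYP-D3(BJ)/def2-SVP and at B3LYP-D3(BJ)/def2-TZVP alike: the order holds.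

How often such an estimate holds was counted on some computed cases of the class; for further cases it may hold less often.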